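The acetoxymethyl member is `C[C:2]1=[CH:1][CH:3]=[CH:6]C1.CC(=O)OC[CH:4]=[O:7]>>CC(=O)OC[C@@H:4]1[C@@H:6]2C[C@@:2](C)([CH:1]=[CH:3]2)[O:7]1`, and the difluoromethyl member is `C[C:2]1=[CH:1][CH:3]=[CH:6]C1.FC(F)[CH:4]=[O:7]>>C[C@@:2]12C[C@@H:6]([CH:3]=[CH:1]1)[C@H:4](C(F)F)[O:7]2`.

Taken from left to right as drawn, each of the two reactions is a hetero-Diels-Alder reaction of a diene with a heterodienophile.

Both members start from the same diene, `C[C:2]1=[CH:1][CH:3]=[CH:6]C1`: a ring of five carbons with double bonds C1-C2 and C6-C3, a methyl group on C2, and a methylene carbon linking C2 to C6. Its partner on the left-hand side is an aldehyde with the carbon-oxygen double bond C4-O7: `CC(=O)OC[CH:4]=[O:7]` in the acetoxymethyl member, `[O:7]=[CH:4]C(F)F` in the difluoromethyl member. The right-hand side of each is one bridged molecule, `CC(=O)OC[C@H:4]1[O:7][C@:2]2(C)[CH:1]=[CH:3][C@H:6]1C2` and `C[C@:2]12[CH:1]=[CH:3][C@H:6](C1)[C@H:4](C(F)F)[O:7]2` in the same order. It has two bonds that the left-hand side lacks, C6-C4 and C2-O7. C1-C2, C6-C3 and C4-O7 each drop to a single bond, and C3-C1, single in the diene, rises to a double bond. C2, C1, C3, C6, C4 and O7 now make a ring of six atoms, with the methylene carbon bridging C2 and C6.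

The one group changed is the group on C4. In the acetoxymethyl member it is a methylene carbon carrying the oxygen of an acetate ester; in the difluoromethyl member it is a carbon carrying two fluorines and one hydrogen. On the left-hand side this group is bonded directly to C4, the aldehyde carbon. On the right-hand side it is bonded to that same C4, now a ring carbon joined to C6 and O7. In both members the group therefore sits on an atom whose bonds change, and the fluorines and the acetate oxygen stand on the carbon next to C4.

Neither the kind of energy nor the medium changes: each number is an electronic reaction energy in the gas phase; reactants and products keep the structures optimised at B3LYP-D3(BJ)/def2-SVP, at whichever level their energy is computed; both reaction energies are defined alike: the difference between the separate, relaxed molecules of the two sides, with the left-hand side subtracted; reaction energies are ranked with their signs, the more negative being the lower, and not ranked at 1.0 kcal/mol or less apart.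

For the reaction energy at B3LYP-D3(BJ)/def2-SVP the calculation returns -13.3 kcal/mol for the acetoxymethyl member and -19.0 kcal/mol for the difluoromethyl member, so that the difluoromethyl member lies 5.7 kcal/mol lower.

At ωB97M-V/def2-TZVP, -15.3 kcal/mol is computed as the reaction energy of the acetoxymethyl member, -20.8 kcal/mol as that of the difluoromethyl member; the difference comes to 5.5 kcal/mol, and the lower value belongs to the difluoromethyl member.

Subtracting the acetoxymethyl member's reaction energy from the difluoromethyl member's gives the energy of a formal exchange: the difluoromethyl member's reaction forwards, the acetoxymethyl member's backwards.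

The shifts from B3LYP-D3(BJ)/def2-SVP to ωB97M-V/def2-TZVP are -2.0 kcal/mol (the acetoxymethyl member) and -1.8 kcal/mol (the difluoromethyl member); that takes the difference from -5.7 kcal/mol to -5.5 kcal/mol: a change of 0.2 kcal/mol.

For 1,499 counted pairs from 1,358 reactions of the class, one reaction energy shifts by 1.3 kcal/mol and a pair's difference by 0.5 kcal/mol (median sizes); in eight pairs out of ten the difference changes by 1.3 kcal/mol at most; a lower member is named at B3LYP-D3(BJ)/def2-SVP in 1,075 pairs; at ωB97M-V/def2-TZVP that member stays lower in 960, gives way in 2, and the call is too close in 113; this pair was itself counted for the class.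

Looking ahead to the next pair of this class, the difference at B3LYP-D3(BJ)/def2-SVP is kept as the estimate at ωB97M-V/def2-TZVP, with 1.3 kcal/mol either way covering eight cases out of ten; of the 1,075 ranked pairs the ranking survives in 960; a difference changes by 0.5 kcal/mol in the median, a reaction energy on its own shifts by 1.3 kcal/mol: at least twice as much; the counts compare one setting with the other and give no verdict on either level.

This pair's own difference changes by 0.2 kcal/mol between the two settings, within the rule's 1.3 kcal/mol; and the difluoromethyl member keeps the lower reaction energy from B3LYP-D3(BJ)/def2-SVP to ωB97M-V/def2-TZVP.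

How often such an estimate holds was counted on some computed cases of the class; for further cases it may hold less often.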